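`C[C:9]1(C)[N:2]=[N:6][C:8](CCC#N)(CCC#N)[S:4]1`

What sits on the two ring carbons? C9 carries two methyl groups. C8 carries two identical chains, each made of two methylene groups and ending in a cyano group. Neither carbon bears a hydrogen. S4 stands between them, bonded to both, and each carbon holds one nitrogen as well: C9 holds N2, and C8 holds N6.

How is the reaction drawn? It reads `C[C:9]1(C)[N:2]=[N:6][C:8](CCC#N)(CCC#N)[S:4]1>>C[C:9](C)=[S+:4][C-:8](CCC#N)CCC#N.[N:2]#[N:6]`.

The step drawn here, read from left to right, is a loss of dinitrogen from a 2,5-dihydro-1,3,4-thiadiazole to a reactive thiocarbonyl ylide, which goes on to a thiirane in the Barton-Kellogg olefination.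

What kind of molecule is the reactant? The reactant `C[C:9]1(C)[N:2]=[N:6][C:8](CCC#N)(CCC#N)[S:4]1` is a neutral five-membered ring of two carbons, two nitrogens and one sulfur, with a double bond between N2 and N6.

Which bonds break? Two do, C9-N2 and N6-C8, and both are ring bonds. With both gone, the two nitrogens stand apart from the carbon and sulfur atoms. N2-N6 rises to a triple bond, which gives the small product `N#N`.

What is new in the other product? The fragment `C[C:9](C)=[S+:4][C-:8](CCC#N)CCC#N` has no ring. C9-S4 rises to a double bond, S4 now bears a formal positive charge, and C8, bonded to S4 and its two chains, bears a formal negative charge.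

B3LYP-D3(BJ)/def2-SVP, gas phase, for energies, geometries and harmonic frequencies alike; in this class one molecule passes through the saddle point, and both barriers count from the reactant at its lowest located minimum.

The zero-point energy is the vibrational energy left at absolute zero; the saddle point's share less the starting point's is added to the electronic barrier.

This step's barrier goes from 30.4 kcal/mol in electronic energy to 27.6 kcal/mol with zero-point energy: by -2.8 kcal/mol.

In the 36 steps counted for this class the median correction is -2.5 kcal/mol, four in five from -2.8 kcal/mol to -2.3 kcal/mol; this step's correction lies at the lower end of that range.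

The electronic barrier of a further step, lowered by 2.5 kcal/mol, estimates the barrier with zero-point energy; the margin, 0.3 kcal/mol, was enough for at least four in five counted steps.

Applied here the rule yields 27.9 kcal/mol, the calculation 27.6 kcal/mol; that leaves 0.3 kcal/mol, which is inside the margin.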